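I begin with the bonds, and I read them off `C/[N+:2]([O-:8])=[CH:7]/c1cccc(C#N)c1.FC(F)[C:9]#[CH:3]>>C[N:2]1[O:8][CH:3]=[C:9](C(F)F)[C@H:7]1c1cccc(C#N)c1`. C7-C9 has to form. O8-C3 has to form. Those two new bonds close a ring through N2, O8, C3, C9 and C7, five atoms as drawn. On the left, C7-N2 is a double bond, with the positive charge on N2 and the negative charge on O8. C7-N2 drops to a single bond. C9-C3 is drawn triple on the left and double on the right. Neither formal charge remains in the drawn product. The methyl group stays on N2, the difluoromethyl group stays on C9, and the cyanophenyl ring stays on C7.

The step drawn here, read from left to right, is a 1,3-dipolar cycloaddition of a nitrone to an alkyne.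

The saddle point and the minima on both sides were optimised at B3LYP-D3(BJ)/def2-SVP, and every other level I use is a single point on those structures. At the saddle point the reacting atoms form a ring of five atoms. Now my questions. How high is the barrier? How much energy does the step release? How far do those numbers differ from level to level?

Unless something else is named, barriers are counted from the separated molecules and given in electronic energy, in the gas phase, at B3LYP-D3(BJ)/def2-SVP. I take the geometry's own level now. The climb to the saddle point is a 6.1 kcal/mol barrier at B3LYP-D3(BJ)/def2-SVP in the gas phase, in electronic energy, above the separated molecules. For the whole step, the calculation gives a reaction energy of -51.1 kcal/mol at B3LYP-D3(BJ)/def2-SVP in the gas phase, in electronic energy, between the separate, relaxed molecules of the two sides.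

Next I hold the functional and change the basis set. That single point yields an 11.9 kcal/mol barrier at B3LYP-D3(BJ)/def2-TZVP//B3LYP-D3(BJ)/def2-SVP in the gas phase, in electronic energy, above the separated molecules. Going from B3LYP-D3(BJ)/def2-SVP to B3LYP-D3(BJ)/def2-TZVP//B3LYP-D3(BJ)/def2-SVP, in electronic energy in the gas phase, raises the barrier, counted from the separated molecules, by 5.8 kcal/mol. On the product side I get a reaction energy of -42.4 kcal/mol at B3LYP-D3(BJ)/def2-TZVP//B3LYP-D3(BJ)/def2-SVP in the gas phase, in electronic energy, between the separate, relaxed molecules of the two sides.

I keep that basis set and change the functional. The saddle point now costs a 12.4 kcal/mol barrier at M06-2X/def2-TZVP//B3LYP-D3(BJ)/def2-SVP in the gas phase, in electronic energy, above the separated molecules. Going from B3LYP-D3(BJ)/def2-SVP to M06-2X/def2-TZVP//B3LYP-D3(BJ)/def2-SVP, in electronic energy in the gas phase, raises the barrier, counted from the separated molecules, by 6.3 kcal/mol. The step also comes with a reaction energy of -48.5 kcal/mol at M06-2X/def2-TZVP//B3LYP-D3(BJ)/def2-SVP in the gas phase, in electronic energy, between the separate, relaxed molecules of the two sides.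

I return to the basis set of the optimisation and take another functional. Here I find a 4.8 kcal/mol barrier at PBE0-D3(BJ)/def2-SVP//B3LYP-D3(BJ)/def2-SVP in the gas phase, in electronic energy, above the separated molecules. Going from B3LYP-D3(BJ)/def2-SVP to PBE0-D3(BJ)/def2-SVP//B3LYP-D3(BJ)/def2-SVP, in electronic energy in the gas phase, lowers the barrier, counted from the separated molecules, by 1.3 kcal/mol. For the whole step I have a reaction energy of -58.3 kcal/mol at PBE0-D3(BJ)/def2-SVP//B3LYP-D3(BJ)/def2-SVP in the gas phase, in electronic energy, between the separate, relaxed molecules of the two sides.

One level remains, and it changes functional and basis set at once. The saddle point stands at an 11.7 kcal/mol barrier at ωB97X-D/6-311+G(d,p)//B3LYP-D3(BJ)/def2-SVP in the gas phase, in electronic energy, above the separated molecules. The step carries a reaction energy of -50.4 kcal/mol at ωB97X-D/6-311+G(d,p)//B3LYP-D3(BJ)/def2-SVP in the gas phase, in electronic energy, between the separate, relaxed molecules of the two sides. Going from B3LYP-D3(BJ)/def2-SVP to ωB97X-D/6-311+G(d,p)//B3LYP-D3(BJ)/def2-SVP, in electronic energy in the gas phase, raises the barrier, counted from the separated molecules, by 5.6 kcal/mol.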